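On seeing the structures, the forecaster thought of one question before any other: which atoms leave the ring? The reaction as drawn is `C[N:3]1[C:9](=[O:6])[C:1](=O)[C:4](Cl)=[C:7]1c1ncco1>>C/[N:3]=[C:7](\c1ncco1)[C:4](Cl)=[C:1]=O.[C-:9]#[O+:6]`. As drawn, from left to right, this step is a loss of carbon monoxide from a pyrrole-2,3-dione to an imidoylketene.

What can be read off the drawing comes to this. The reactant holds a five-membered ring of N3, C9, C1, C4 and C7. A methyl group stands on N3, C9 and C1 each carry a carbonyl oxygen, chlorine stands on C4, and the oxazole ring stands on C7. Two bonds break, N3-C9 and C9-C1, and C9 departs with O6 as carbon monoxide. The four ring atoms left behind open into a chain. In that chain N3-C7 rises to a double bond, C1-C4 gains double-bond character and C4-C7 drops to a single bond, while in the departing carbon monoxide C9-O6 rises to a triple bond. C1 ends as the central carbon of the ketene.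

What, then, should a reader look at? The forecaster reasoned that a bond between two carbonyl carbons would be weak. It pictured the two centres as electron-poor. The forecaster expected C9-C1 to be largely gone at the transition state. The forecaster judged N3-C9 to be an amide bond strengthened by lone-pair donation from the nitrogen. That bond should resist breaking and should stay short at the transition state. With one bond largely gone and the other only beginning to lengthen, the saddle point should stand roughly midway along the path. The forecaster reasoned that carbon monoxide would be a stable fragment to lose. It also reasoned that the step traded two sigma bonds for one pi bond and a ketene. That trade should show in the barrier.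

Each of these claims needs its own number, and lengths are the natural place to begin. How long are the two bonds at the start? The optimised reactant has N3-C9 at 1.39 Å at the reactant end of the path and C9-C1 at 1.56 Å.

What happens to the nitrogen side at the saddle point? The calculation has N3-C9 at 2.17 Å at the transition state. The forecast of 1.60 Å for N3-C9 came out 0.57 Å too short.

And the bond between the two carbonyl carbons? Its computed value is C9-C1 at 2.26 Å. The forecast of 2.15 Å for C9-C1 came out 0.11 Å too short, which counts as a hit.

A length alone leaves open how much of a bond survives, and a measure of bonding is needed for that. By bond order is meant the Wiberg bond order in the IAO basis, by charge the IAO charge, at B3LYP-D3(BJ)/def2-SVP. Is there an intermediate to reckon with on the way? The path runs in one stage. What remains of the two breaking bonds at the saddle point? The bond order of N3-C9 at the transition state, 0.26, and that of C9-C1, 0.23, are about the same. How far has each travelled? N3-C9 has covered 78% of the way to its product bond order at the transition state, and C9-C1 has covered 73% of the way to its product bond order. On average the two breaking bonds stand at 76% of their change in bond order. The blind forecast that the transition state would be central does not hold: the saddle point is late.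

What of the bonds that stay behind? The chain at the transition state carries N3-C7 with a bond order of 1.69 at the transition state, C1-C4 with a bond order of 1.49 and C4-C7 with a bond order of 1.11. The departing fragment has C9-O6 with a bond order of 2.36.

The atoms deserve a check as well, each one beside its own starting value. For the departing carbon the calculation gives C9 with a charge of 0.38 e at the reactant end of the path and C9 with a charge of 0.19 e at the transition state. Its neighbour in the ring has C1 with a charge of 0.30 e at the reactant end of the path and C1 with a charge of 0.43 e at the transition state. The nitrogen has N3 with a charge of -0.15 e at the reactant end of the path and N3 with a charge of -0.22 e at the transition state.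

That leaves the question of cost, and any energy needs a stated reference. Unless the sentence names something else, read every energy as electronic energy at ωB97M-V/def2-TZVP on geometries from B3LYP-D3(BJ)/def2-SVP in the gas phase and every barrier as measured from the minimum at the reactant end of the path. Where does the path end? The calculation assigns the step a 34.7 kcal/mol reaction energy in electronic energy between the minima at the two ends of the path at ωB97M-V/def2-TZVP//B3LYP-D3(BJ)/def2-SVP in the gas phase.

Does a surrounding medium change the height of the saddle point? Going from the gas phase to the SMD (solvation model based on density) continuum model of toluene at B3LYP-D3(BJ)/def2-SVP, in electronic energy, raises the barrier, counted from the reactant at its lowest located minimum, by 4.3 kcal/mol. Going from the gas phase to the SMD (solvation model based on density) continuum model of acetonitrile at B3LYP-D3(BJ)/def2-SVP, in electronic energy, raises the barrier, counted from the reactant at its lowest located minimum, by 6.2 kcal/mol.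

One number remains to be asked for, and a careful reader will want it from several methods: how high is the barrier itself? On the geometries optimised at B3LYP-D3(BJ)/def2-SVP, the saddle point's and those of the minima on both sides, the barrier in electronic energy above the minimum at the reactant end of the path in the gas phase comes to 52.7 kcal/mol at B3LYP-D3(BJ)/def2-SVP, 50.6 kcal/mol at B3LYP/6-31G(d), 50.2 kcal/mol at B3LYP-D3(BJ)/6-31G(d), 47.2 kcal/mol at B3LYP-D3(BJ)/def2-TZVP and 48.3 kcal/mol at ωB97M-V/def2-TZVP. The blind forecast of 38.0 kcal/mol for the barrier in electronic energy above the minimum at the reactant end of the path at ωB97M-V/def2-TZVP//B3LYP-D3(BJ)/def2-SVP in the gas phase came out 10.3 kcal/mol too low.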